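`FC(F)[C:7]#[N+:5][S-:4].C[C:1](C)=[CH:8]OC(F)(F)F>>C[C:1]1(C)[S:4][N:5]=[C:7](C(F)F)[C@H:8]1OC(F)(F)F`

`N#CC[C:7]#[N+:5][S-:4].C[C:1](C)=[CH:8]OC(F)(F)F>>C[C:1]1(C)[S:4][N:5]=[C:7](CC#N)[C@H:8]1OC(F)(F)F`

The two reactions drawn here belong to one class: read from left to right, each is a 1,3-dipolar cycloaddition of a nitrile sulfide to an alkene.

The single change between the two structures is the group on C7: a difluoromethyl group in the difluoromethyl member, a cyanomethyl group in the cyanomethyl member. Difluoromethyl is one carbon bearing two fluorines and a hydrogen; cyanomethyl is a methylene carbon bearing a cyano group. In both members that carbon is bonded straight to C7, an atom that takes on a new bond, and the group keeps all its own bonds from start to end. The rest of the nitrile sulfide is the same in both members: C7 is triple-bonded to N5, and N5 is bonded to S4, with the formal plus charge on N5 and the formal minus charge on S4. The partner is the same alkene in both members. Its C1 carries two methyl groups, its C8 carries one hydrogen and a trifluoromethoxy group attached through oxygen, and C1 and C8 are joined by a double bond. Two bonds form, C7-C8 and S4-C1, and none breaks. The C8-C1 bond drops to a single bond, and C7-N5 is drawn triple in the reactant and double in the product. Each product holds a five-membered ring of three carbons, one sulfur and one nitrogen. In ring order the atoms are C1, S4, N5, C7 and C8, with the varied group still on C7, the two methyl groups on C1 and the trifluoromethoxy group on C8.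

Both levels use one set of geometries, optimised at B3LYP-D3(BJ)/def2-SVP; gaps of 1.0 kcal/mol or less are left uncalled; the numbers compared are electronic energies in the gas phase; the zero of both barriers is the separated molecules.

For the difluoromethyl member the barrier at B3LYP-D3(BJ)/def2-SVP is 4.3 kcal/mol, for the cyanomethyl member it is 3.8 kcal/mol: 0.5 kcal/mol apart, and so too close to call.

At B3LYP-D3(BJ)/def2-TZVP the barrier is 8.8 kcal/mol for the difluoromethyl member and 7.4 kcal/mol for the cyanomethyl member: the cyanomethyl member has the lower barrier, by 1.4 kcal/mol.

Set against B3LYP-D3(BJ)/def2-SVP, B3LYP-D3(BJ)/def2-TZVP moves the difluoromethyl member's barrier by +4.5 kcal/mol and the cyanomethyl member's by +3.6 kcal/mol; taken as the cyanomethyl member's barrier less the difluoromethyl member's, the gap is -0.5 kcal/mol at B3LYP-D3(BJ)/def2-SVP and -1.4 kcal/mol at B3LYP-D3(BJ)/def2-TZVP, a move of 0.9 kcal/mol.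

Over 523 counted pairs, made of 366 reactions of this class, a barrier's move has a median size of 2.7 kcal/mol, a gap's move one of 0.3 kcal/mol, and eight of ten gaps move by no more than 0.8 kcal/mol; of the 284 pairs whose gap is called at B3LYP-D3(BJ)/def2-SVP, the order at B3LYP-D3(BJ)/def2-TZVP is the same in 254, the reverse in none and too close to call in 30; this pair is one of those counted.

When a further pair of the class is taken up, what the gap is at B3LYP-D3(BJ)/def2-SVP serves as the estimate at B3LYP-D3(BJ)/def2-TZVP, and eight of ten stay within 0.8 kcal/mol of that; a barrier by itself moves by 2.7 kcal/mol in the median, at least twice as far as a gap (0.3 kcal/mol); none of these numbers says how accurate either level is.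

This pair's gap moves by 0.9 kcal/mol, beyond the allowance of 0.8 kcal/mol; the order of the two is too close to call at B3LYP-D3(BJ)/def2-SVP and called at B3LYP-D3(BJ)/def2-TZVP, with the cyanomethyl member the lower.

How often such an estimate holds was counted on some computed cases of the class; for further cases it may hold less often.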